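Here is your molecule: `[C@@H:2]([C:3](=[O:1])[N:4]1[CH2:7]c2cc(-c3ccc(c(Cl)c3)OC)cc(OC)c2OC[CH2:5]1)([CH3:6])F`. Start at the outer benzene ring, which carries a methoxy group with a chlorine atom beside it. A single bond joins that ring to a second benzene ring, which holds another methoxy group. This second ring is fused to a seven-membered ring. Enter that ring at its oxygen, pass through a methylene carbon to C5, and you reach N4. The other ring neighbour of N4 is C7, a methylene carbon bonded to the benzene ring. The third bond of N4 goes to the carbonyl carbon C3, which holds O1. Past C3 sits C2, bearing a fluorine atom, a hydrogen atom and the methyl carbon C6. The motion is a rotation around the carbon-nitrogen bond in a tertiary amide. C5 and C7 belong to one ring, and you must now follow both of them as the carbonyl group moves. Both geometries and energies stem from OrbMol v2, a neural network potential. Which ring neighbour of N4 faces O1? The side of O1 is held by C7 before the turn and by C5 after the turn. The dihedral angle O1-C3-N4-C5 is about 175° before the turn, 60° at the saddle and about 0° after the turn. Before the turn the torsion O1-C3-N4-C7 is about -5°, at the transition state -66°, after the turn about 170°. Where do the ring neighbours go midway? At the saddle point both groups on N4 lean toward O1, one on each face of the carbonyl plane. Does the axis stretch? C3-N4 passes from 1.35 Å before the turn to 1.43 Å at the transition state and to 1.36 Å after the turn. And what does N4 itself do? The angle sum at N4 moves from 360° through about 335° at the saddle point to 359°. Does the fluorinated end stay still? The group joined through C3-C2 turns as well. The dihedral angle N4-C3-C2-C6 is about 85° before the turn, 176° in the transition state and about -85° after the turn. C3-C2 passes from 1.53 Å through 1.52 Å at the saddle to 1.53 Å. What does the passage cost you? The zero is the starting minimum, in gas-phase electronic energy, where nothing else is named. The turn crosses a saddle point 18.3 kcal/mol above the start in electronic energy, and it carries a free energy barrier of 17.6 kcal/mol at 298 K and one atmosphere (low modes treated after Grimme). The path was traced from one initial conformer. The step ends 2.3 kcal/mol above its start in electronic energy. OrbMol v2 aims to copy ωB97M-V in def2-TZVPD. The profile also holds a barrier of 16.0 kcal/mol in electronic energy for the way back. In free energy at 298 K the end lies at 2.1 kcal/mol against the start. Only one of the two paths over the top was followed.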